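Start with what sits where in `Br[C:6]#[N+:4][O-:8].C[C:7](C)=[CH:5]C=O>>C[C:7]1(C)[C:6](Br)=[N:4][O:8][C@H:5]1C=O`. In `[O-:8][N+:4]#[C:6]Br` the carbon C6 carries bromine and a triple bond to N4, and N4 carries O8, with the formal plus on N4 and the formal minus on O8. This partner is a nitrile oxide with bromine on its carbon. In `C[C:7](C)=[CH:5]C=O` the double bond runs between C7 and C5. C7 carries two methyl groups and no hydrogen. C5 carries one hydrogen and the formyl group, so the carbon-carbon double bond stands right next to the carbonyl.

Which end meets which? The product `C[C:7]1(C)[C:6](Br)=[N:4][O:8][C@H:5]1C=O` settles that as drawn: C6, the carbon with the bromine, is joined to C7, the carbon with the two methyl groups, and O8 is joined to C5, the carbon with the formyl group. C6-C7 and O8-C5 are the two new bonds, both made in the same step. C7-C5 drops to a single bond. C6-N4 is drawn triple on the reactant side and double on the product side, and the formal charges on N4 and O8 are gone from the drawing. The ring in the product has five atoms: C7, C6, N4, O8 and C5, in that sequence. Bromine stays on C6, and the two methyl groups stay on C7, which now has four carbon neighbours. C5 has four different neighbours: hydrogen, the formyl carbon, O8 and C7, and the product is drawn as one enantiomer at that centre. The carbon-oxygen double bond of the formyl group is drawn unchanged on both sides.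

In the calculation the carbonyl of the formyl group is s-cis to the reacting C7-C5 double bond at the transition state, and the reacting atoms form a ring of five atoms there. How high is this saddle point?

Each number in a solvent rests on single points at the gas-phase geometries, in electronic energy at B3LYP-D3(BJ)/def2-SVP, and is set against the gas phase; the barrier is counted from the complex of the two partners; up to 0.5 kcal/mol counts as about the same. The calculation gives the step a barrier of 11.8 kcal/mol in the gas phase. Acetonitrile raises the barrier by 1.5 kcal/mol in the conductor-like model and raises it by 0.8 kcal/mol in SMD. Toluene raises the barrier by 0.8 kcal/mol in the conductor-like model and raises it by 0.6 kcal/mol in SMD. Of the two solvents in the conductor-like model, acetonitrile gives the higher barrier, by 0.7 kcal/mol. By charge is meant the IAO charge. The labelled atoms are C6, N4 and O8 of the nitrile oxide and C7 and C5 of the carbon-carbon double bond: C6-C7 and O8-C5 are new bonds, C7-C5 drops to a single bond, and C6-N4 is drawn triple on the reactant side and double on the product side. The labelled atoms bear 0.31 e less charge, whatever its sign, at the transition state than at the reactant end of the path. Of every 100 steps computed alike whose labelled atoms bear over 0.10 e less charge, signs aside, at the transition state, acetonitrile in the conductor-like model lowers the barrier in 31, leaves it about the same in 36 and raises it in 33: this step is one of the 33 with the higher barrier; in SMD acetonitrile raises this step's barrier.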